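`COc1cccc([C@H:6]2[CH2:3][C:8](=O)[CH2:2]2)c1`

Which bonds among C2, C3, C6 and C8 have to be made and broken in `COc1cccc([C@H:6]2[CH2:3][C:8](=O)[CH2:2]2)c1>>COc1cccc([CH:6]=[CH2:2])c1.O=[C:8]=[CH2:3]`?

As drawn, from left to right, this step is a [2+2] cycloreversion of a cyclobutanone to a ketene and an alkene.

What is the starting molecule? It is a ring of four carbon atoms that holds one ketone group. Going round the ring, one meets C6, C3, C8 and C2, and C2 is bonded back to C6. C8 is the carbonyl carbon and carries the ring's oxygen substituent. C3 and C2 are the two methylene carbons on either side of it. C6 has no bond to C8, and it carries one hydrogen and a benzene ring.

Which ring bonds are lost? C3-C6 breaks and C2-C8 breaks. These two bonds share no atom, and each joins a methylene carbon to one of the two substituted ring carbons. The ring therefore opens into two separate pieces, one made of C3 and C8, the other of C2 and C6.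

What sits at these four atoms beyond the ring bonds? C2 and C3 each carry two hydrogens, and every hydrogen stays on its carbon. The benzene ring stands on C6 alone. Its methoxy group is meta to C6, and the methoxy oxygen has no bond to any of the four atoms.

What is new in the two products? C6-C2 rises to a double bond, and C6 now bears a hydrogen, the benzene ring and a terminal methylene: this is the alkene `C=Cc1cccc(OC)c1`. C3-C8 rises to a double bond, and C8 now bears two double bonds, one to C3 and one to oxygen: this is the ketene `C=C=O`.

Counted from the reactant at its lowest located minimum; in this class one molecule passes through the saddle point; all at B3LYP-D3(BJ)/def2-SVP in the gas phase, the geometries and harmonic frequencies too. The energy that vibrations keep at absolute zero, the zero-point energy, differs between starting point and saddle point: that difference is added. 40.5 kcal/mol in electronic energy, 38.4 kcal/mol with zero-point energy: a correction of -2.1 kcal/mol. Over 44 counted reactions of the class: a median of -2.2 kcal/mol, -2.6 kcal/mol to -2.0 kcal/mol for four in five. Among these reactions a correction of -2.2 kcal/mol brought the electronic barrier to the one with zero-point energy, within a margin of 0.4 kcal/mol, in at least four cases in five. Here: 38.3 kcal/mol with the median correction, 38.4 kcal/mol by the calculation: 0.1 kcal/mol apart, inside the margin.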